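`Fc1cc(F)cc([C@:5]23O[C@H:2]([CH:3]=[CH:8]2)[C:6](C(F)(F)F)=[C:7]3C(F)(F)F)c1`

The substituents of this bicyclic reactant sit on the reacting atoms themselves. C5 is a bridgehead and bears a difluorophenyl ring, while C2, the other bridgehead, bears a hydrogen. An oxygen atom bridges C5 and C2. C6 and C7 are joined by a double bond, and each carries a trifluoromethyl group. C3 and C8 form the second double bond of the skeleton, with C3 attached to C2 and C8 attached to C5. The reaction as drawn is `Fc1cc(F)cc([C@:5]23O[C@H:2]([CH:3]=[CH:8]2)[C:6](C(F)(F)F)=[C:7]3C(F)(F)F)c1>>Fc1cc(F)cc(-[c:5]2o[cH:2][cH:3][cH:8]2)c1.FC(F)(F)[C:6]#[C:7]C(F)(F)F`. As drawn, from left to right, this step is a retro-Diels-Alder loss of an alkyne from a 7-oxanorbornadiene to a furan. C5-C7 and C2-C6 break. C6-C7 becomes the triple bond of the departing alkyne. C8-C3 drops to a single bond, while C5-C8 and C3-C2 rise to double bonds.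

From these structures the forecaster reasoned that regaining the furan should favour the loss of the alkyne. It reasoned that conjugation of the aryl ring with the new furan would help slightly. The forecaster argued that the loss of two single bonds should oppose the fragmentation. The addition of a furan to an activated alkyne was expected to release energy, so the step as drawn should cost energy on the electronic surface. The forecaster reasoned that the two trifluoromethyl groups would keep the barrier from being excessive. It expected a barrier above that reaction energy, in the range of bridged adducts that need heating.

The height of the saddle point comes next. Barriers are counted from the reactant at its lowest located minimum; unless something else is named they are given in electronic energy, in the gas phase, at ωB97M-V/def2-TZVP//B3LYP-D3(BJ)/def2-SVP. The calculation finds a barrier of 35.9 kcal/mol in electronic energy above the reactant at its lowest located minimum at ωB97M-V/def2-TZVP//B3LYP-D3(BJ)/def2-SVP in the gas phase. The blind forecast of 32.0 kcal/mol for the barrier in electronic energy above the reactant at its lowest located minimum at ωB97M-V/def2-TZVP//B3LYP-D3(BJ)/def2-SVP in the gas phase was 3.9 kcal/mol too low.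

The first correction is vibrational, and it leads to a barrier of 33.9 kcal/mol in electronic energy with zero-point energy above the reactant at its lowest located minimum at ωB97M-V/def2-TZVP//B3LYP-D3(BJ)/def2-SVP in the gas phase. Thermal terms come next, with a barrier of 34.4 kcal/mol in enthalpy above the reactant at its lowest located minimum at ωB97M-V/def2-TZVP//B3LYP-D3(BJ)/def2-SVP in the gas phase. The free energy of the same saddle point appears as a barrier of 32.8 kcal/mol in free energy (harmonic, 1 atm) above the reactant at its lowest located minimum at ωB97M-V/def2-TZVP//B3LYP-D3(BJ)/def2-SVP in the gas phase. Going from electronic energy to free energy (harmonic, 1 atm) at B3LYP-D3(BJ)/def2-SVP in the gas phase lowers the barrier, counted from the reactant at its lowest located minimum, by 3.1 kcal/mol. Treating the low modes differently gives a barrier of 33.2 kcal/mol in free energy (low modes after Grimme, 1 atm) above the reactant at its lowest located minimum at ωB97M-V/def2-TZVP//B3LYP-D3(BJ)/def2-SVP in the gas phase. The standard state of a free energy is the reference concentration of each dissolved species to which that free energy refers. On the molar scale the harmonic treatment gives a barrier of 32.8 kcal/mol in free energy (harmonic, 1 M) above the reactant at its lowest located minimum at ωB97M-V/def2-TZVP//B3LYP-D3(BJ)/def2-SVP in the gas phase. The Grimme treatment on that scale gives a barrier of 33.2 kcal/mol in free energy (low modes after Grimme, 1 M) above the reactant at its lowest located minimum at ωB97M-V/def2-TZVP//B3LYP-D3(BJ)/def2-SVP in the gas phase.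

Where the step leads is the last question. The path has an 11.2 kcal/mol reaction energy in electronic energy between the minima at the two ends of the path at B3LYP-D3(BJ)/def2-SVP in the gas phase. It also has a 17.4 kcal/mol reaction energy in electronic energy between the minima at the two ends of the path at ωB97M-V/def2-TZVP//B3LYP-D3(BJ)/def2-SVP in the gas phase. The fragments have a 23.2 kcal/mol reaction energy in electronic energy between the separate, relaxed molecules of the two sides at ωB97M-V/def2-TZVP//B3LYP-D3(BJ)/def2-SVP in the gas phase. The blind forecast of 12.0 kcal/mol for the reaction energy in electronic energy between the separate, relaxed molecules of the two sides at ωB97M-V/def2-TZVP//B3LYP-D3(BJ)/def2-SVP in the gas phase was 11.2 kcal/mol too low.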